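`COC(C)(C)[CH:9]=[O+:5][BH3-:7]`

A: H7-C9 is the bond to form and B7-H7 is the bond to break in `COC(C)(C)[CH:9]=[O+:5][BH3-:7]>>COC(C)(C)[CH2:9][O:5][BH2:7]`.

B: What else changes in the drawing?

A: C9-O5 is drawn double on the left and drops to a single bond. O5 carries a formal plus charge and B7 a formal minus charge on the left; the right side shows neither. O5 stays bonded to B7 in both structures. C9 carries one hydrogen on the left and two on the right.

A: As drawn, from left to right, this step is a hydride shift from boron to carbon in the Lewis adduct of a borane and a carbonyl compound.

B: How high is the pass for H7 on its way to C9? And which number deserves the name barrier, once zero-point energy, heat and the standard state come in?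

A: Let me fix the convention: unless something else is named, an energy here is an electronic energy at ωB97M-V/def2-TZVP on geometries from B3LYP-D3(BJ)/def2-SVP in the gas phase, and a barrier is counted from the reactant at its lowest located minimum. For the bare electronic energy, the calculation finds a barrier of 13.1 kcal/mol in electronic energy above the reactant at its lowest located minimum at ωB97M-V/def2-TZVP//B3LYP-D3(BJ)/def2-SVP in the gas phase.

B: Where does zero-point energy place it?

A: With that term included, the step has a barrier of 12.4 kcal/mol in electronic energy with zero-point energy above the reactant at its lowest located minimum at ωB97M-V/def2-TZVP//B3LYP-D3(BJ)/def2-SVP in the gas phase.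

B: What is the enthalpy of activation, strictly?

A: The enthalpy of activation is the enthalpy of the transition state minus the enthalpy of the reactant, at a given temperature. The computed value is a barrier of 12.0 kcal/mol in enthalpy above the reactant at its lowest located minimum at ωB97M-V/def2-TZVP//B3LYP-D3(BJ)/def2-SVP in the gas phase. Seen as a shift, going from electronic energy to enthalpy at B3LYP-D3(BJ)/def2-SVP in the gas phase lowers the barrier, counted from the reactant at its lowest located minimum, by 1.1 kcal/mol.

B: And free energy, with every mode harmonic?

A: There the calculation reports a barrier of 13.1 kcal/mol in free energy (harmonic, 1 atm) above the reactant at its lowest located minimum at ωB97M-V/def2-TZVP//B3LYP-D3(BJ)/def2-SVP in the gas phase.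

B: What happens when the standard state is changed?

A: The step then shows a barrier of 13.1 kcal/mol in free energy (harmonic, 1 M) above the reactant at its lowest located minimum at ωB97M-V/def2-TZVP//B3LYP-D3(BJ)/def2-SVP in the gas phase.

B: Now the low modes.

A: Treated that way, the step has a barrier of 12.9 kcal/mol in free energy (low modes after Grimme, 1 atm) above the reactant at its lowest located minimum at ωB97M-V/def2-TZVP//B3LYP-D3(BJ)/def2-SVP in the gas phase. Its partner in the other standard state is a barrier of 12.9 kcal/mol in free energy (low modes after Grimme, 1 M) above the reactant at its lowest located minimum at ωB97M-V/def2-TZVP//B3LYP-D3(BJ)/def2-SVP in the gas phase.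

B: Where does the step lead once the former H7 sits on C9?

A: The step has a reaction energy in electronic energy between the minima at the two ends of the path at B3LYP-D3(BJ)/def2-SVP in the gas phase that comes to -38.0 kcal/mol. It also has a reaction energy in electronic energy between the minima at the two ends of the path at ωB97M-V/def2-TZVP//B3LYP-D3(BJ)/def2-SVP in the gas phase that comes to -38.2 kcal/mol.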